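`CC(C)(C)[C@H:1]([O:7][CH:6]=[CH2:4])[CH:5]=[CH2:3]`

Both reactions redraw the same six atoms, C1, C5, C3, C4, C6 and O7, and a chemist pushes the same arrows through them. In both, C4-C3 forms and O7-C1 breaks. C6-O7 and C1-C5 each rise to a double bond, and C4-C6 and C5-C3 each drop to a single bond. The whole change, for the first of the pair, reads `CC(C)(C)[C@H:1]([O:7][CH:6]=[CH2:4])[CH:5]=[CH2:3]>>CC(C)(C)/[CH:1]=[CH:5]\[CH2:3][CH2:4][CH:6]=[O:7]`.

One thing differs: the group on C1. It is tert-butyl in `CC(C)(C)[C@H:1]([O:7][CH:6]=[CH2:4])[CH:5]=[CH2:3]` and trimethylsiloxy in `C[Si](C)(C)O[C@H:1]([O:7][CH:6]=[CH2:4])[CH:5]=[CH2:3]`. That group stands directly on a reacting atom. C1 loses its bond to O7 and gains a double bond to C5. The group stands on neither end of the forming bond C4-C3.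

Swapping this one group leaves two plain questions. How high is the barrier with each group? How long are the breaking and forming bonds at the transition state?

Energies come first. The level is ωB97M-V/def2-TZVP//B3LYP-D3(BJ)/def2-SVP in the gas phase and the energies are given in electronic energy, unless something else is named; a barrier is counted from the reactant at its lowest located minimum. In the calculation, going from the trimethylsiloxy member to the tert-butyl member raises the barrier in electronic energy above the reactant at its lowest located minimum at ωB97M-V/def2-TZVP//B3LYP-D3(BJ)/def2-SVP in the gas phase by 10.4 kcal/mol, from 30.7 kcal/mol to 41.1 kcal/mol.

Now the transition states. In each member the reacting atoms form a ring of six atoms, a boat. The group sits on C1. The bond to ask about next is O7-C1. In the optimised structures, O7-C1 at the transition state of the trimethylsiloxy member, 2.08 Å, is longer than that bond at the transition state of the tert-butyl member, 2.03 Å.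

Lengths tell one part, and bond orders tell another. For those, the bond orders are of Wiberg's kind, in the IAO basis, at B3LYP-D3(BJ)/def2-SVP. The share of its change in bond order that O7-C1 has made at the transition state of the trimethylsiloxy member, 69%, is larger than that at the transition state of the tert-butyl member, 63%.

Then the other end of the ring, the forming bond C4-C3. How long is it? C4-C3 at the transition state of the tert-butyl member, 2.44 Å, is shorter than that bond at the transition state of the trimethylsiloxy member, 2.56 Å. Its bond order gives C4-C3 has made 28% of its change in bond order at the transition state of the tert-butyl member, and C4-C3 has made 23% of its change in bond order at the transition state of the trimethylsiloxy member.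

Which of the two bonds has come further within each member? At the transition state of the tert-butyl member, C4-C3 is less advanced than O7-C1, and O7-C1 is further along than C4-C3 at the transition state of the trimethylsiloxy member. As for the place on the path, the transition state is central in both members.

Where does each reaction end? The tert-butyl member ends at `CC(C)(C)/C=C\CCC=O`, and the trimethylsiloxy member ends at `C[Si](C)(C)O/C=C\CCC=O`. As computed, the reaction energy in electronic energy between the separate, relaxed molecules of the two sides at ωB97M-V/def2-TZVP//B3LYP-D3(BJ)/def2-SVP in the gas phase for the trimethylsiloxy member, -16.7 kcal/mol, is lower than that for the tert-butyl member, -13.0 kcal/mol.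

How far does the effect hang on the method? The geometry calculation has its own energies, and there the barrier in electronic energy above the reactant at its lowest located minimum at B3LYP-D3(BJ)/def2-SVP in the gas phase for the tert-butyl member, 33.7 kcal/mol, is higher than that for the trimethylsiloxy member, 23.1 kcal/mol.

Does the barrier go along with the C4-C3 distance at the transition state? In this pair the lower barrier in electronic energy above the reactant at its lowest located minimum at ωB97M-V/def2-TZVP//B3LYP-D3(BJ)/def2-SVP in the gas phase goes with the longer C4-C3 distance at the transition state.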